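Start with the two partners as drawn. The diene `C1C[C:1](=[CH2:7])[C:3]1=[CH2:4]` is a four-membered ring with a methylene group on each of two neighbouring ring carbons. C4 is the methylene end on C3, and C7 is the methylene end on C1. C1 and C3 are the inner diene carbons, bonded to each other inside the ring, and the other two ring carbons carry only hydrogens. The aldehyde `COC(=O)OC[CH:5]=[O:9]` has its reacting carbon C5 double-bonded to O9. C5 carries one hydrogen and one substituent, a methylene joined through oxygen to a methyl carbonate group. One end of the carbon-oxygen double bond bears that arm, and the other end, O9, bears nothing.

Put the partners together as `C1C[C:1](=[CH2:7])[C:3]1=[CH2:4].COC(=O)OC[CH:5]=[O:9]>>COC(=O)OC[C@@H:5]1[CH2:4][C:3]2=[C:1](CC2)[CH2:7][O:9]1`. Two bonds form: C4-C5 and C7-O9. C4, the methylene on C3, takes the carbon end of the aldehyde, and C7 takes the oxygen end. In the drawing, C5-O9 drops to a single bond, C4-C3 and C1-C7 each drop to a single bond, and C3-C1 rises to a double bond. The carbonate group stands outside all of these changes. The product `COC(=O)OC[C@@H:5]1[CH2:4][C:3]2=[C:1](CC2)[CH2:7][O:9]1` has a six-membered ring holding O9, C5, C4, C3, C1 and C7. That ring shares C3-C1 with the four-membered ring, and the arm stays on C5.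

So where is the fork? The bonds are the same on both roads, and the product is drawn the same. The two paths go by two names, exo and endo, and on each of them the reacting atoms form a ring of six atoms at the transition state. What is left to ask is how high each barrier stands.

The forecaster reasoned that a saturated carbon chain on C5 would offer no orbital overlap to reward the endo orientation. The forecaster thought that tucking the carbonate arm over the diene would carry a cost against a small gain from contact with the ring. The forecaster expected that the exo path would have the lower barrier, and it expected that the gap would sit just past the point where the two could be told apart.

Unless the sentence names something else, read every energy as electronic energy at ωB97M-V/def2-TZVP on geometries from B3LYP-D3(BJ)/def2-SVP in the gas phase and every barrier as measured from the separated molecules. On the two barriers, the blind forecast that the exo path would have the lower barrier does not hold: the barrier in electronic energy above the separated molecules at ωB97M-V/def2-TZVP//B3LYP-D3(BJ)/def2-SVP in the gas phase on the exo path, 24.3 kcal/mol, is higher than that on the endo path, 22.7 kcal/mol. For the size of the split: the blind forecast of 1.2 kcal/mol for the gap by which the exo path would lie below the other, both barriers taken in electronic energy above the separated molecules at ωB97M-V/def2-TZVP//B3LYP-D3(BJ)/def2-SVP in the gas phase, came out 2.8 kcal/mol too large.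

Back to the fork: the barrier in electronic energy above the separated molecules at ωB97M-V/def2-TZVP//B3LYP-D3(BJ)/def2-SVP in the gas phase of the exo path lies 1.6 kcal/mol above that of the endo path, and the endo path is favoured over the exo path, of the paths computed.

Next, the two transition states themselves. By bond order is meant the Wiberg bond order in the IAO basis, by charge the IAO charge, at B3LYP-D3(BJ)/def2-SVP. On position along the path, the transition state is central in both paths. The shared part comes in one go: the two paths are about the same in the mean share of their change in bond order that the two forming bonds have made, the charge on C4, the charge on C7, the charge on C5 and the charge on O9, all at the transition state. The contrast I can write down is the synchronicity: the synchronicity at the endo transition state, 0.80, is smaller than that at the exo transition state, 0.86. Comparing the two new bonds on one path, at the endo transition state, C7-O9 is less advanced than C4-C5.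

Both roads end at the product drawn above. For that overall change, the reaction energy in electronic energy between the separate, relaxed molecules of the two sides at ωB97M-V/def2-TZVP//B3LYP-D3(BJ)/def2-SVP in the gas phase on the endo path, -24.7 kcal/mol, and that on the exo path, -24.7 kcal/mol, are about the same. One more pair of barriers to keep beside the first: the barrier in electronic energy above the separated molecules at B3LYP-D3(BJ)/def2-SVP in the gas phase on the endo path, 16.3 kcal/mol, is lower than that on the exo path, 18.4 kcal/mol.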